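`C[C:3](c1ccccc1F)=[O+:4][BH3-:9]`

Two groups sit on the carbonyl carbon C3 of the reacting molecule, a methyl group and a fluorophenyl ring with its fluorine on the ring carbon next to the point of attachment, and the neighbouring oxygen O4 bears a boron atom, B9, in the step drawn as `C[C:3](c1ccccc1F)=[O+:4][BH3-:9]>>C[C@@H:3](c1ccccc1F)[O:4][BH2:9]`. The step drawn here, read from left to right, is a hydride shift from boron to carbon in the Lewis adduct of a borane and a carbonyl compound. The left side, `[BH3-:9][O+:4]=[C:3](C)c1ccccc1F`, is a single molecule: O4 is joined to C3 by a double bond and to B9 by a single bond, with a formal positive charge on O4 and a formal negative charge on B9. B9 carries three hydrogens, and the one among them that moves is called H9. The right side, `[BH2:9][O:4][C@@H:3](C)c1ccccc1F`, is also a single molecule, an alkoxyborane with no formal charges, in which B9 holds two hydrogens and O4 links B9 to C3. One bond is new on this side, H9-C3, and one is gone, B9-H9. C3-O4 drops to a single bond. C3 now has four different partners, namely the former H9, O4, the methyl carbon and the ring carbon, and it is drawn as a stereocentre with a defined configuration.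

The comparison is of electronic energies in the gas phase; reaction energies are differences between the reactant and the product, each at its lowest located minimum; one set of geometries, optimised at B3LYP-D3(BJ)/def2-SVP, serves both levels. From M06-2X/def2-TZVP to ωB97M-V/def2-TZVP this step's reaction energy goes from -35.6 kcal/mol to -33.7 kcal/mol: a shift of +1.9 kcal/mol. For this class (253 counted steps), the shift has its median at +2.2 kcal/mol; +1.8 kcal/mol to +2.6 kcal/mol holds eight of ten; this step is among those counted and lies inside that span. For a further step in this class, the estimate of the reaction energy at ωB97M-V/def2-TZVP is the value at M06-2X/def2-TZVP plus 2.2 kcal/mol, usually to within 0.4 kcal/mol (how far the span above reaches from its median); the margin tells how well the one level can stand in for the other in this class, not how accurate either is. On this step: -35.6 kcal/mol plus 2.2 kcal/mol gives -33.4 kcal/mol; the value computed at ωB97M-V/def2-TZVP is -33.7 kcal/mol; the difference, 0.3 kcal/mol, is inside the margin.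

How often such an estimate holds was counted on some computed cases of the class; for further cases it may hold less often.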